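As drawn, `C[B:8](C)[CH2:6]/[CH:4]=[CH:1]\c1cccc(Cl)c1>>C[B:8](C)[C@H:1](c1cccc(Cl)c1)[CH:4]=[CH2:6]` has two methyl groups and the methylene carbon C6 on the boron atom B8. C6 is bonded to C4, C4 is doubly bonded to C1, and C1 bears one hydrogen and a phenyl ring with a chlorine meta to the point of attachment. The step drawn here, read from left to right, is a 1,3-borotropic shift of an allylboron compound.

The atoms that take part form an open chain, B8, C6, C4, C1, with boron at one end and the aryl-bearing carbon at the other. In the reactant C6 holds two hydrogens, while C4 and C1 hold one hydrogen each. The double bond is drawn with C6 and the aryl ring on the same side. Carbon C6 has four neighbours as drawn, C4 and C1 have three each, and boron has three. Every atom is neutral as drawn, and the aryl ring is the one ring in the molecule.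

Reactant and product contain the same atoms in the same numbers, and four bonds change in this step. B8-C1 forms, and B8-C6 breaks. C6-C4 rises to a double bond, and C4-C1 drops to a single bond. The two methyl groups remain on boron, the aryl ring remains on C1, and each carbon of the chain keeps its hydrogens. The chlorine remains on the ring.

New in the product is a boron-carbon bond at the benzylic carbon: C1 now bears boron, the aryl ring, C4 and one hydrogen, and it is a stereocentre, drawn with one configuration. C6 is now the methylene end of a terminal vinyl group, and boron again has three neighbours.

Counted from the reactant at its lowest located minimum; in this class one molecule passes through the saddle point; all at B3LYP-D3(BJ)/def2-SVP, geometries and harmonic frequencies too, as an ideal gas at 298.15 K and 1 atm. The Gibbs free energy of activation is the electronic barrier plus the changes in zero-point energy and thermal enthalpy, plus the entropy term, which is minus the temperature times the change in entropy. A correction of +4.0 kcal/mol leads from 17.2 kcal/mol in electronic energy to 21.2 kcal/mol in free energy. By itself the entropy term is +3.9 kcal/mol: on one molecule's way to the saddle point, translation and nearly all rotation stay as they were. 131 reactions of the class are counted: their median correction is +2.8 kcal/mol, and four of five run from +1.4 kcal/mol to +4.1 kcal/mol; here it lies inside that range. Among these reactions a correction of +2.8 kcal/mol brought the electronic barrier to the one in free energy, within a margin of 1.4 kcal/mol, in at least four cases in five. 17.2 kcal/mol plus 2.8 kcal/mol makes 20.0 kcal/mol; computed: 21.2 kcal/mol; the gap, 1.2 kcal/mol, lies inside the margin.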